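`FC(F)(F)c1cccc([C@@H:4]([CH2:2][CH:1]=[CH2:7])[CH:3]=[CH2:9])c1`

Both reactions start from the same six-carbon chain, with the atoms C7, C1, C2, C4, C3 and C9 in that order and a double bond at each end. The 3-(trifluoromethyl)phenyl member runs `FC(F)(F)c1cccc([C@@H:4]([CH2:2][CH:1]=[CH2:7])[CH:3]=[CH2:9])c1>>FC(F)(F)c1cccc(/[CH:4]=[CH:3]/[CH2:9][CH2:7][CH:1]=[CH2:2])c1`. The phenoxy member starts from `C=CC[C@H](C=C)Oc1ccccc1`.

Along this chain, the same bonds change in both reactions. C7-C9 forms and C2-C4 breaks. C1-C2 rises to a double bond, C4-C3 rises to a double bond too, C7-C1 drops to a single bond, and C3-C9 drops to a single bond.

What, then, is changed? Only the group on C4: in one member a 3-(trifluoromethyl)phenyl ring joined through carbon, in the other a phenoxy group joined through oxygen. C4 is one end of C2-C4, the bond that breaks. The group therefore sits directly on an atom that loses a bond. This leaves open how high each barrier is, what happens at the two ends of that bond, and where each reaction ends.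

How do the two barriers stand? What follows is electronic energy at ωB97M-V/def2-TZVP on geometries from B3LYP-D3(BJ)/def2-SVP in the gas phase, with each barrier counted from the reactant at its lowest located minimum, wherever nothing else is named. In the calculation, from the phenoxy member to the 3-(trifluoromethyl)phenyl member the barrier in electronic energy above the reactant at its lowest located minimum at ωB97M-V/def2-TZVP//B3LYP-D3(BJ)/def2-SVP in the gas phase goes down by 3.4 kcal/mol, from 39.0 kcal/mol to 35.6 kcal/mol.

What does each transition state carry on the atom bearing the group? Bond orders are Wiberg bond orders in the IAO basis and charges are IAO charges, at B3LYP-D3(BJ)/def2-SVP. The place to begin is C4. The charge on C4 at the transition state of the 3-(trifluoromethyl)phenyl member, -0.12 e, is more negative than that at the transition state of the phenoxy member, 0.08 e.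

And at the other end of the bond that breaks? That atom is C2. The charge on C2 at the transition state of the phenoxy member, -0.28 e, is more negative than that at the transition state of the 3-(trifluoromethyl)phenyl member, -0.25 e.

What of C7-C9, the bond that forms, and of how evenly the bonds change? The two members are about the same in the mean share of their change in bond order that the two forming and breaking bonds have made, the charge on C7, the charge on C9 and the synchronicity, all at the transition state.

Where on the path does the saddle point lie? The transition state is central in both members.

Where does each reaction end? The reaction energy in electronic energy between the reactant and the product, each at its lowest located minimum at ωB97M-V/def2-TZVP//B3LYP-D3(BJ)/def2-SVP in the gas phase for the 3-(trifluoromethyl)phenyl member, -3.0 kcal/mol, is lower than that for the phenoxy member, -1.2 kcal/mol.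

How do the two barriers stand with the method that produced the geometries? The barrier in electronic energy above the reactant at its lowest located minimum at B3LYP-D3(BJ)/def2-SVP in the gas phase for the phenoxy member, 31.8 kcal/mol, is higher than that for the 3-(trifluoromethyl)phenyl member, 28.0 kcal/mol.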